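Let us start at the reactant end, where every bond still stands as drawn. On the left of the board we have `CC(=O)[N-:1][N+:7](C)=[CH2:3]`. Three of its atoms concern us: the methylene carbon C3, the positively charged nitrogen N7 that bears a methyl group, and the negatively charged nitrogen N1 that bears the acetyl group. C3 is bonded to N7, and N7 is bonded to N1. On the right we have `CNC(=O)[CH:9]=[CH2:2]`, a carbon-carbon double bond between C9 and C2. C9 carries the methylamide group, and C2 is the free methylene end.

The product is `CNC(=O)[C@@H:9]1[CH2:3][N:7](C)[N:1](C(C)=O)[CH2:2]1`. We read the ring off the drawing: C9, C3, N7, N1, C2 and back to C9, so it has five members. Two bonds form. C3-C9 forms between the methylene carbon of the first partner and the substituted carbon of the alkene. N1-C2 forms between the acylated nitrogen and the alkene's methylene end. In the drawing, C3-N7 drops to a single bond, and C9-C2 drops to a single bond as well. The formal charges on N7 and N1 are gone in the product. The arrangement we follow is the exo one, with the alkene partner s-trans.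

So what is open? Where on the path does the transition state lie? How high is it? And do the carbon-carbon bond and the nitrogen-carbon bond change side by side, or does one run ahead of the other?

We need two conventions on the board before we walk. For the energies, barriers are counted from the complex of the two partners; unless something else is named they are given in electronic energy, in the gas phase, at B3LYP-D3(BJ)/def2-SVP. For the bonds, the bond orders are of Wiberg's kind, in the IAO basis.

Now we move along the path and stop near its top. What we want to see there is how close the two pairs of atoms stand, and what each contact already counts for as a bond. In the calculation, 51% into the stretch of the path in which the bonds change, the electronic energy at B3LYP-D3(BJ)/def2-SVP in the gas phase stands at 10.1 kcal/mol above the complex of the two partners; C3-C9 is 2.28 Å long (bond order 0.34), N1-C2 is 2.14 Å long (0.37).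

Where exactly is the top? According to the computed path, the transition state comes at 48% of the stretch of the path in which the bonds change. Its height on the path's own surface is a barrier in electronic energy above the complex of the two partners at B3LYP-D3(BJ)/def2-SVP in the gas phase that comes to 10.2 kcal/mol. Single points on the same geometries yield a barrier in electronic energy above the complex of the two partners at ωB97M-V/def2-TZVP//B3LYP-D3(BJ)/def2-SVP in the gas phase that comes to 12.8 kcal/mol.

Next we walk on to the product end of the stretch. There we look at the same two distances again, at their bond orders, and at where the energy stands against our zero. At that end, 99% into the stretch of the path in which the bonds change, the electronic energy at B3LYP-D3(BJ)/def2-SVP in the gas phase stands at 27.4 kcal/mol below the complex of the two partners; C3-C9 is 1.60 Å long (bond order 0.94), N1-C2 is 1.55 Å long (0.93).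

One question is left on the board, the one on the order of the two new bonds. Followed over the whole stretch, along the path N1-C2 and C3-C9 change together.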